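How high is the barrier of this step, and what is being counted when someone quotes it?

Start with the drawing: `Fc1cccc([N:2]=[N+:9]=[N-:8])c1.C[C:5](CC#N)=[CH2:3]>>C[C@@:5]1(CC#N)[N:8]=[N:9][N:2](c2cccc(F)c2)[CH2:3]1`. Along the chain of three nitrogens, N2 carries the benzene ring with its fluorine at the meta position, N9 stands in the middle and N8 is the terminal atom. On the other partner, C3 is a methylene end, while C5 carries a methyl group and a cyanomethyl group. Two bonds form, N2-C3 and N8-C5, and C3-C5 and N2-N9 each drop to a single bond. The product carries a five-membered ring.

The step drawn here, read from left to right, is a 1,3-dipolar cycloaddition of an azide to an alkene.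

Now take a blind forecast made from the structures alone. The forecaster reasoned that neither partner was strongly polarized. It expected the two groups on C5 to add a further cost as N8 approached. The forecaster expected the step to release energy clearly, but it thought the release would be smaller than for an alkyne partner.

To put numbers on this, what follows is electronic energy at ωB97M-V/def2-TZVP on geometries from B3LYP-D3(BJ)/def2-SVP in the gas phase, with each barrier counted from the separated molecules, wherever nothing else is named. On that footing the step has a barrier that comes to 19.4 kcal/mol above the separated molecules, in electronic energy at ωB97M-V/def2-TZVP//B3LYP-D3(BJ)/def2-SVP in the gas phase. Concerning that height, the blind forecast of 24.0 kcal/mol for the barrier in electronic energy above the separated molecules at ωB97M-V/def2-TZVP//B3LYP-D3(BJ)/def2-SVP in the gas phase came out 4.6 kcal/mol too high.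

Let us walk through the kinds of energy, one at a time. Zero-point energy brings a barrier that comes to 20.4 kcal/mol above the separated molecules, in electronic energy with zero-point energy at ωB97M-V/def2-TZVP//B3LYP-D3(BJ)/def2-SVP in the gas phase. Enthalpy comes next, with a barrier that comes to 19.9 kcal/mol above the separated molecules, in enthalpy at ωB97M-V/def2-TZVP//B3LYP-D3(BJ)/def2-SVP in the gas phase.

The next quantity is the one that transition-state theory connects to the rate, the gap between the saddle point and the starting point with the thermal terms included. Passing to that quantity, the step shows a barrier that comes to 33.2 kcal/mol above the separated molecules, in free energy (harmonic, 1 atm) at ωB97M-V/def2-TZVP//B3LYP-D3(BJ)/def2-SVP in the gas phase. The treatment of the low modes gives a barrier that comes to 34.4 kcal/mol above the separated molecules, in free energy (low modes after Grimme, 1 atm) at ωB97M-V/def2-TZVP//B3LYP-D3(BJ)/def2-SVP in the gas phase. A new standard state brings a barrier that comes to 31.3 kcal/mol above the separated molecules, in free energy (harmonic, 1 M) at ωB97M-V/def2-TZVP//B3LYP-D3(BJ)/def2-SVP in the gas phase. With both the low modes and the standard state treated this way, the step has a barrier that comes to 32.5 kcal/mol above the separated molecules, in free energy (low modes after Grimme, 1 M) at ωB97M-V/def2-TZVP//B3LYP-D3(BJ)/def2-SVP in the gas phase.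

Next, ask where the count begins. A second starting point gives the step a barrier that comes to 25.5 kcal/mol above the complex of the two partners, in electronic energy at ωB97M-V/def2-TZVP//B3LYP-D3(BJ)/def2-SVP in the gas phase. Free energy from that complex shows a barrier that comes to 27.4 kcal/mol above the complex of the two partners, in free energy (low modes after Grimme, 1 atm) at ωB97M-V/def2-TZVP//B3LYP-D3(BJ)/def2-SVP in the gas phase.

Last, consider where the step leads. The path ends with a reaction energy of -25.4 kcal/mol between the minima at the two ends of the path, in electronic energy at ωB97M-V/def2-TZVP//B3LYP-D3(BJ)/def2-SVP in the gas phase. The geometry method shows a reaction energy of -20.9 kcal/mol between the minima at the two ends of the path, in electronic energy at B3LYP-D3(BJ)/def2-SVP in the gas phase. The full step has a reaction energy of -32.3 kcal/mol between the separate, relaxed molecules of the two sides, in electronic energy at ωB97M-V/def2-TZVP//B3LYP-D3(BJ)/def2-SVP in the gas phase. The blind forecast of -25.0 kcal/mol for the reaction energy in electronic energy between the separate, relaxed molecules of the two sides at ωB97M-V/def2-TZVP//B3LYP-D3(BJ)/def2-SVP in the gas phase came out 7.3 kcal/mol too high.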